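Read as drawn, the two partners are `[NH2:1][CH:5]=[O:8]` and `C=[CH:3][CH:7](C)[OH:2]`. In the first, C5 carries the amino nitrogen N1, a double bond to O8 and one hydrogen. In the second, the carbinol carbon C7 bears a methyl group, the hydroxyl oxygen O2 with its hydrogen H2, and the vinyl group, which is attached through C3. The products are `C[CH:7]=[O:2]` and `C=[CH:3][CH:5]([NH2:1])[OH:8]`. The vinyl group thus moves as a whole from C7 to C5, and H2 moves from one oxygen to the other. In terms of bonds, C5-C3 forms and O8-H2 forms, whereas C3-C7 breaks and H2-O2 breaks. The C7-O2 bond rises to a double bond, and C5-O8 drops to a single bond. Six of the named atoms, H2, O2, C7, C3, C5 and O8, make up the ring in which these changes take place; N1 stands outside it.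

From the structures alone, the forecaster pictured a group transfer with an accompanying hydrogen shift around one cyclic array of six atoms. Such a transfer should pass through one transition state with no intermediate. The forecaster reasoned that the amino group on C5 pushes electron density into the carbonyl group, so that carbon-carbon bond formation would be reluctant. It reasoned further that the step should cost energy overall, and it weighed that against the intrinsic height when it guessed the barrier. The forecaster thought that hydrogen transfer between two oxygens is cheap, so the loosening of H2-O2 was expected to come before the making of C5-C3. The transition state was expected to be central.

Two conventions are needed for what follows: the level is B3LYP-D3(BJ)/def2-SVP in the gas phase and the energies are given in electronic energy, unless something else is named; a barrier is counted from the complex of the two partners, and bond orders are Wiberg bond orders in the IAO basis.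

The path can be followed through the four bonds that are made and broken. On the reactant side of the summit the carbon skeleton around C3 and the position of H2 between its two oxygens are what to look at: 26% into the stretch of the path in which the bonds change, the electronic energy at B3LYP-D3(BJ)/def2-SVP in the gas phase stands at 52.8 kcal/mol above the complex of the two partners; C5-C3 is 2.04 Å long (bond order 0.25), O8-H2 is 1.48 Å long (0.18), C3-C7 is 1.71 Å long (0.85), H2-O2 is 0.99 Å long (0.69). The question of where the summit lies comes next. The blind forecast that the transition state would be central holds: judged by how far the bond changes have come, the transition state is central.

The height of that summit is a 70.0 kcal/mol barrier in electronic energy above the complex of the two partners at B3LYP-D3(BJ)/def2-SVP in the gas phase. A single-point treatment on the same geometry yields a 73.4 kcal/mol barrier in electronic energy above the complex of the two partners at ωB97M-V/def2-TZVP//B3LYP-D3(BJ)/def2-SVP in the gas phase. Regarding the height, the blind forecast of 36.0 kcal/mol for the barrier in electronic energy above the complex of the two partners at B3LYP-D3(BJ)/def2-SVP in the gas phase came out 34.0 kcal/mol too low.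

Beyond the summit the same four distances can be inspected again near the product end, where the vinyl group sits on C5 and the former H2 on O8: 98% into the stretch of the path in which the bonds change, the electronic energy at B3LYP-D3(BJ)/def2-SVP in the gas phase stands at 37.8 kcal/mol above the complex of the two partners; C5-C3 is 1.55 Å long (bond order 0.96), O8-H2 is 0.99 Å long (0.74), C3-C7 is 2.38 Å long (0.07), H2-O2 is 1.60 Å long (0.13). As to the number of stages, the blind forecast that the path would run in one stage holds: the path runs in one stage.

What remains is the sequence of events within the ring. For the two bonds that the alcohol gives up, the calculation finds that along the path H2-O2 and C3-C7 change together. On the relation between hydrogen release and carbon-carbon bond making: the blind forecast that H2-O2 would change before C5-C3 along the path stays open: the calculation does not settle it.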